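On the cyclopropane `CC1(O)[CH2:2][CH:6]1[OH:3]`, the reacting carbon C6 bears one hydrogen and a hydroxyl group made up of O3 and H3, and its ring neighbour C2 is a methylene. The third ring carbon, bonded to both, bears a methyl group and a second hydroxyl group. On the alkene `C[CH:5]=[CH2:4]`, C5 bears one hydrogen and a methyl group, and C4 is the methylene end of the double bond. No atom carries a formal charge as drawn. The step as a whole is drawn as `CC1(O)[CH2:2][CH:6]1[OH:3].C[CH:5]=[CH2:4]>>CC(O)([CH2:2][CH:5](C)[CH3:4])[CH:6]=[O:3]`. The steps of its class are taken from two public data sets and computed anew: those in which the same pattern of bonds between the same elements forms, breaks and changes in order.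

Two bonds form, two break and two change in order. C6 links the two bonds that break: C2-C6 is one of its own ring bonds, and O3-H3 is the bond of its hydroxyl group. The O3-H3 bond breaks and the C4-H3 bond forms, which carries H3 from oxygen to carbon. The two ends of the double bond take different partners: C4 takes H3, and C5, the carbon with the methyl group, takes the ring methylene C2 through the new bond C5-C2. The C2-C6 bond breaks and the three-membered ring opens. C6-O3 rises to a double bond, and C5-C4 drops to a single bond. At the saddle point the reacting atoms O3, H3, C4, C5, C2 and C6 form a ring of six atoms.

The product is an open-chain aldehyde, with C6 bearing the carbonyl oxygen O3 and one hydrogen. C2 now links the carbon with the methyl and hydroxyl groups to C5, and C5 bears one hydrogen and two methyl groups, one of them C4 with the former H3 as its third hydrogen.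

Counted from the separated molecules: electronic energies, gas phase, geometries from B3LYP-D3(BJ)/def2-SVP throughout. This step's barrier is 44.9 kcal/mol at M06-2X/def2-TZVP and 43.7 kcal/mol at ωB97M-V/def2-TZVP: it moves by -1.2 kcal/mol. That move has a median of -0.3 kcal/mol in its class (68 steps computed alike) and runs from -1.1 kcal/mol to +1.4 kcal/mol in eight of ten: this step lies under the lower end of that span. A small median move, -0.3 kcal/mol: what counts on a next step of this class computed alike is the allowance, 1.7 kcal/mol around the barrier at M06-2X/def2-TZVP with the median added: it held in eight of ten or more of these steps. This step's own sum, 44.6 kcal/mol, misses its barrier at ωB97M-V/def2-TZVP by 0.9 kcal/mol: within the allowance; the allowance is the longer of the span's two sides, so a step beyond the span's nearer end can still lie within the allowance; taken as it is, the barrier at M06-2X/def2-TZVP misses that at ωB97M-V/def2-TZVP by 1.2 kcal/mol; this step is itself among the 68 steps counted.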